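I begin at the reactant end. Two separate molecules stand there, and I want their atoms straight. The reaction as drawn is `O=c1o[cH:2][cH:3][cH:7][cH:5]1.O=C/[CH:9]=[CH:1]/Cl>>O=C[C@H:9]1[C@H:2]2OC(=O)[C@H:5]([CH:7]=[CH:3]2)[C@@H:1]1Cl`. The step drawn here, read from left to right, is a Diels-Alder reaction of a 2-pyrone with an alkene.

I take the ring partner now. The ring of `O=c1[cH:5][cH:7][cH:3][cH:2]o1` has six atoms: one ring oxygen, one carbonyl carbon and four carbons that each carry a hydrogen. I walk around it. From the ring oxygen I reach C2, then C3, then C7, then C5, and C5 is joined to the carbonyl carbon. In this pyrone ring I read double bonds at C3-C2 and C5-C7.

Now the other partner, `O=C/[CH:9]=[CH:1]/Cl`. It has one carbon-carbon double bond, C1-C9. C1 carries the chlorine. C9 carries the aldehyde group.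

Next I compare the two ends of the drawing. C5-C1 forms. C2-C9 forms. The carbon carrying the chlorine ends up on C5, and the carbon carrying the aldehyde group ends up on C2. C1-C9 drops to a single bond. C3-C2 and C5-C7 each drop to a single bond. C7-C3 rises to a double bond. The product holds a new six-membered carbon ring. C2 and C5 remain linked through the ring oxygen and the carbonyl carbon, and that link is now a bridge across the new ring.

That is the bookkeeping, and I commit to it. Now the path. Energies are given in electronic energy at B3LYP-D3(BJ)/def2-SVP in the gas phase and a barrier is counted from the complex of the two partners, unless something else is named. Also, by bond order is meant the Wiberg bond order in the IAO basis. I keep my eyes on the atom pairs C5 and C1, and C2 and C9. 4% into the stretch of the path in which the bonds change, the electronic energy at B3LYP-D3(BJ)/def2-SVP in the gas phase stands at 11.7 kcal/mol above the complex of the two partners; C5-C1 is 2.65 Å long (bond order 0.06), C2-C9 is 2.62 Å long (0.06).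

How high is the climb? It comes out as a 26.1 kcal/mol barrier above the complex of the two partners, in electronic energy at B3LYP-D3(BJ)/def2-SVP in the gas phase. Beside it stands a 28.1 kcal/mol barrier above the complex of the two partners, in electronic energy at ωB97M-V/def2-TZVP//B3LYP-D3(BJ)/def2-SVP in the gas phase.

Where does the transition state lie? The two forming bonds have made 41% of their change in bond order at the transition state, on average: by that measure (under 40% early, over 60% late) it is central; where it lies on the way, in per cent of the stretch, is another measure.

Do the two new bonds change together or one after the other? Along the path C5-C1 and C2-C9 change together. At the transition state, C5-C1 and C2-C9 are about equally far along. C5-C1 reaches half of its change at 53% of the stretch of the path in which the bonds change, and C2-C9 reaches half of its change at 56% of that stretch.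

I turn to C5 and C1, and to C2 and C9, at a second point on the path. 49% into the stretch of the path in which the bonds change, the electronic energy at B3LYP-D3(BJ)/def2-SVP in the gas phase stands at 26.1 kcal/mol above the complex of the two partners; C5-C1 is 2.16 Å long (bond order 0.42), C2-C9 is 2.18 Å long (0.38). The point at 49% of that stretch is not the path's end: its energy stands 38.3 kcal/mol above the minimum at the product end of the path. The calculation gives a -12.2 kcal/mol reaction energy between the minima at the two ends of the path, in electronic energy at B3LYP-D3(BJ)/def2-SVP in the gas phase. B3LYP-D3(BJ)/def2-SVP puts this step's reaction energy too high: on the same geometries ωB97M-V/def2-TZVP gives -19.5 kcal/mol.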